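Bonds to make in `CC(C)(C)[N+:8](=[CH2:7])[O-:9].COC[C:5]#[CH:2]>>COC[C:5]1=[CH:2][CH2:7][N:8](C(C)(C)C)[O:9]1`: C7-C2 and O9-C5. Neither of the two bonds drawn as changing is lost outright: C7-N8 drops to a single bond, and the triple bond C2-C5 drops to a double bond. As drawn, from left to right, this step is a 1,3-dipolar cycloaddition of a nitrone to an alkyne.

Reading the partners, for later me. In `[CH2:7]=[N+:8]([O-:9])C(C)(C)C`, N8 carries the tert-butyl group and a formal plus charge, O9 carries the formal minus charge, and C7 is a methylene end. In `[CH:2]#[C:5]COC`, C2 is the terminal carbon with its hydrogen, and C5 carries the methoxymethyl group. So the methylene end joins the terminal alkyne carbon, and the oxygen joins the substituted one. Going round the product, the atoms run C5, C2, C7, N8, O9 and back to C5: a five-membered ring, uncharged as drawn, with C2-C5 as its double bond and the tert-butyl group still on N8. At the saddle point the reacting atoms form a ring of five atoms.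

The saddle point and the minima on both sides were optimised at B3LYP-D3(BJ)/def2-SVP in gas phase; every other level below is a single point on those structures. Open questions: how high is the saddle point, how much energy does the step release, and how far apart do the levels put these numbers?

Convention for these notes: unless the sentence names something else, read every energy as electronic energy at B3LYP-D3(BJ)/def2-SVP in the gas phase and every barrier as measured from the separated molecules. The geometry's own level comes first, and the calculation finds a barrier of 5.8 kcal/mol at B3LYP-D3(BJ)/def2-SVP in the gas phase, in electronic energy, above the separated molecules. For the whole step, the same level has a reaction energy of -51.1 kcal/mol at B3LYP-D3(BJ)/def2-SVP in the gas phase, in electronic energy, between the separate, relaxed molecules of the two sides.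

Now the first single point, which keeps the basis set. Here the saddle point sits at a barrier of 12.7 kcal/mol at B3LYP/def2-SVP//B3LYP-D3(BJ)/def2-SVP in the gas phase, in electronic energy, above the separated molecules. The step as a whole comes to a reaction energy of -44.7 kcal/mol at B3LYP/def2-SVP//B3LYP-D3(BJ)/def2-SVP in the gas phase, in electronic energy, between the separate, relaxed molecules of the two sides. As a shift, in electronic energy in the gas phase, the change from B3LYP-D3(BJ)/def2-SVP to B3LYP/def2-SVP//B3LYP-D3(BJ)/def2-SVP raises the barrier, counted from the separated molecules, by 6.9 kcal/mol.

The second single point changes the functional and the basis set at once. Its saddle point stands at a barrier of 11.9 kcal/mol at M06-2X/def2-TZVP//B3LYP-D3(BJ)/def2-SVP in the gas phase, in electronic energy, above the separated molecules. For the whole step it gives a reaction energy of -49.1 kcal/mol at M06-2X/def2-TZVP//B3LYP-D3(BJ)/def2-SVP in the gas phase, in electronic energy, between the separate, relaxed molecules of the two sides. As a shift, in electronic energy in the gas phase, the change from B3LYP-D3(BJ)/def2-SVP to M06-2X/def2-TZVP//B3LYP-D3(BJ)/def2-SVP raises the barrier, counted from the separated molecules, by 6.1 kcal/mol.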